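Take the reaction as drawn, `C/[CH:7]=[CH:8]/[CH2:3][SiH3:2]>>C[C@H:7]([CH:8]=[CH2:3])[SiH3:2]`, and ask what sits on each reacting atom. C3 is a methylene carbon with the silyl group on it; C8, its neighbour, carries one hydrogen; C7 carries one hydrogen and the methyl group. The step drawn here, read from left to right, is a 1,3-silyl shift of an allylsilane.

What is the reactant, then? It is a chain of four carbons ending in silicon: the methyl carbon, C7, C8, C3, and then Si2, which bears three hydrogens. The double bond lies between C7 and C8, and it is drawn trans, with the methyl group and C3 on opposite sides. Si2 has one bond to carbon, the one to C3, and C3 is bonded to the alkene carbon C8.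

Which bonds change? Si2-C3 breaks and Si2-C7 forms, so the silicon atom ends on the carbon that bears the methyl group. C3 and C7 are both bonded to C8, and C8 stays the middle atom of the three. C3-C8 rises to a double bond, and C8-C7 drops to a single bond. No hydrogen changes its place, and reactant and product are isomers.

What is new in the product? C7 is now a stereocentre, drawn as one enantiomer, with four different groups: hydrogen, methyl, silyl, and a vinyl group built from C8 and C3, with C3 as its terminal methylene.

Electronic energies in the gas phase, barriers from the reactant at its lowest located minimum; both levels on geometries from B3LYP-D3(BJ)/def2-SVP. The barrier of this step: 51.0 kcal/mol at B3LYP-D3(BJ)/def2-SVP; 49.7 kcal/mol at B3LYP-D3(BJ)/def2-TZVP; the move, -1.3 kcal/mol. In its class, 34 steps computed alike, the same change comes to -1.3 kcal/mol in the median and to between -1.6 kcal/mol and -1.1 kcal/mol in eight of ten: this step lies inside that span. A next step of this class computed alike: its barrier at B3LYP-D3(BJ)/def2-SVP plus the class's median, give or take 0.3 kcal/mol, is what to expect at B3LYP-D3(BJ)/def2-TZVP: it held in eight of ten or more of these steps. Held against this step: the sum, 49.7 kcal/mol, lies 0.0 kcal/mol from the barrier at B3LYP-D3(BJ)/def2-TZVP, 49.7 kcal/mol: inside the allowance.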